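What sits at the reacting atoms in `C1CC[C@@:5](C2CC2)([N+:2](=[O:4])[O-:9])[CH2:8]CC1>>[O:4]=[N:2][OH:9].C1CC[C:5](C2CC2)=[CH:8]CC1`? C5 carries the nitro group through N2 and a cyclopropyl ring, and its other two bonds run into the large ring, one of them to C8. C8 is a ring methylene, and H8 is one of its two hydrogens. The step drawn here, read from left to right, is a five-centre loss of nitrous acid from a nitroalkane. How big are the rings? The large ring has seven members, the small one three. And the nitro group? N2 bears O4 by a double bond and O9 by a single bond, with a formal plus charge on N2 and a formal minus charge on O9. On the right you see two molecules. One is nitrous acid: N2 is double-bonded to O4 and single-bonded to O9, O9 carries the former H8, and no atom has a formal charge. The other is a cycloheptene with the cyclopropyl ring on C5, and C5 and C8 are its two alkene carbons. Which bond is new? O9-H8 forms. Which are gone? C5-N2 breaks and C8-H8 breaks, and H8 passes from C8 to O9. What happens between C5 and C8? C8-C5 rises to a double bond.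

The two levels differ in how the energy is computed, not in the structures: the geometries are those of B3LYP-D3(BJ)/def2-SVP; each reaction energy is taken between the separate, relaxed molecules of the two sides; electronic energies in the gas phase are used throughout. This step's reaction energy reads 17.5 kcal/mol at B3LYP/def2-SVP and 24.3 kcal/mol at B3LYP-D3(BJ)/def2-SVP; the shift is +6.8 kcal/mol. Over 66 counted steps of this class, the median shift is +4.7 kcal/mol, with eight of ten between +3.8 kcal/mol and +6.8 kcal/mol; this step, one of those counted, lies at the upper end of that span. Given a further step of the class, its reaction energy at B3LYP/def2-SVP plus 4.7 kcal/mol stands for the one at B3LYP-D3(BJ)/def2-SVP; 2.1 kcal/mol is the margin (how far that span reaches from its median); such a margin covers the move from one level to the other and says nothing of the error left at the second. This step by the rule: 17.5 kcal/mol plus 4.7 kcal/mol comes to 22.2 kcal/mol, against 24.3 kcal/mol at B3LYP-D3(BJ)/def2-SVP; the two values lie 2.1 kcal/mol apart, inside the margin.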